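The methoxy member is `CC(=O)[N-:6]/[N+:3](C)=[N:8]/C.CO/[CH:5]=[CH:9]/C>>CO[C@H:5]1[N:6](C(C)=O)[N:3](C)[N:8](C)[C@@H:9]1C`, the cyanomethyl member `CC(=O)[N-:6]/[N+:3](C)=[N:8]/C.C/[CH:9]=[CH:5]/CC#N>>CC(=O)[N:6]1[N:3](C)[N:8](C)[C@H:9](C)[C@H:5]1CC#N`.

The pair shown is made of two reactions of a single class: from left to right as drawn, a 1,3-dipolar cycloaddition of an azimine to an alkene each time.

Same in both: the left-hand side holds the azimine `C/[N:8]=[N+:3](\C)[N-:6]C(C)=O`, a chain N6-N3-N8 with the acetyl group and the formal negative charge on N6, a methyl group and the formal positive charge on N3, a methyl group on N8, and a double bond between N3 and N8. Its partner on the left is an alkene with a double bond between C5 and C9, and C9 carries a methyl group. The right-hand side of each member is one neutral molecule built around a five-membered ring of N6, N3, N8, C9 and C5. New on the right, in both members: N8-C9 and N6-C5. N8-N3 drops to a single bond, C9-C5 drops to a single bond, and the formal charges on N6 and N3 are gone.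

The one changed group sits on C5, an atom whose bonds change, on both sides. In the methoxy member, its oxygen is bonded directly to C5. In the cyanomethyl member, its methylene carbon is bonded directly to C5, and the cyano group stands on that methylene, one bond away from C5. On the right-hand side, C5 links this group to the ring, next to N6 and C9.

One definition serves both members: right-hand side less left-hand side, taken between the separate, relaxed molecules of the two sides; structures are not part of the comparison: reactants and products are the gas-phase ones in both media; what is compared throughout is the electronic reaction energy at B3LYP-D3(BJ)/def2-SVP; reaction energies are ranked with their signs, the more negative being the lower, and not ranked at 1.0 kcal/mol or less apart.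

The methoxy member has a reaction energy of -50.6 kcal/mol in the gas phase, the cyanomethyl member one of -48.5 kcal/mol: the methoxy member is lower in reaction energy by 2.1 kcal/mol.

The methoxy member's reaction energy in a conductor-like polarizable continuum model of toluene amounts to -47.2 kcal/mol, the cyanomethyl member's to -45.2 kcal/mol: a difference of 2.0 kcal/mol, and the methoxy member lies lower.

On paper, the cyanomethyl member's reaction forwards and the methoxy member's backwards add up to an exchange, whose energy is the cyanomethyl member's reaction energy less the methoxy member's.

The step from the gas phase to the conductor-like model of toluene changes the reaction energy of the methoxy member by +3.4 kcal/mol and that of the cyanomethyl member by +3.3 kcal/mol: the difference goes from +2.1 kcal/mol to +2.0 kcal/mol, a change of 0.1 kcal/mol.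

In this class, where 289 pairs of 214 reactions are counted, the median shift of a reaction energy is 3.3 kcal/mol in size, the median change of a difference 0.5 kcal/mol; eight in ten differences change by 0.9 kcal/mol or less; a lower member can be named in the gas phase in 224 pairs: in the conductor-like model of toluene the same member is lower in 207, the other in none, and the call is too close in 17; this pair was itself counted.

For a pair of the class that was not counted, the difference in the gas phase is kept as the estimate in the conductor-like model of toluene, with 0.9 kcal/mol either way covering eight cases out of ten; of the 224 ranked pairs the ranking survives in 207; one reaction energy alone shifts by 3.3 kcal/mol in the median, at least double the 0.5 kcal/mol of a difference; the counts compare one setting with the other and give no verdict on the continuum model.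

This pair: a change of 0.1 kcal/mol in the difference, within the 0.9 kcal/mol that covers eight pairs in ten; the methoxy member stays the lower member, in the gas phase and in the conductor-like model of toluene.

How often such an estimate holds was counted on some computed cases of the class; for further cases it may hold less often.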